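The bonds to settle in `CO/[CH:7]=[CH:4]/[CH:1]=[CH:8]\[CH2:5]F>>CO[CH2:7]/[CH:4]=[CH:1]\[CH:8]=[CH:5]\F` are H5-C5, which breaks, and H5-C7, which forms. As drawn, from left to right, this step is a [1,5]-sigmatropic hydrogen shift. Reading the drawing: H5 starts on C5, the carbon that carries the fluorine, and ends on C7, the carbon that carries the methoxy group. Five carbons make up the chain that runs from C5 through C8, C1 and C4 to C7. Going from the reactant as drawn to the product as drawn, C5-C8 gains double-bond character, C1-C4 rises to a double bond, C8-C1 drops to a single bond and C4-C7 drops to a single bond.

The saddle point and the minima on both sides were optimised at B3LYP-D3(BJ)/def2-SVP, and every other level here is a single point on those geometries. Open for me: what does each of the other levels do to the barrier, and by how much? How high is the barrier at each level once written out? And what is the reaction energy at each?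

For the bookkeeping, unless something else is named, barriers are counted from the reactant at its lowest located minimum and given in electronic energy, in the gas phase, at B3LYP-D3(BJ)/def2-SVP. Shifts come ahead of the barriers themselves in these notes, one level at a time.

Start with the level whose name sits closest to the reference. With B3LYP-D3(BJ)/def2-SVP as the reference, B3LYP/6-31G(d)//B3LYP-D3(BJ)/def2-SVP gives a barrier, counted from the reactant at its lowest located minimum, that is 2.2 kcal/mol higher, in electronic energy in the gas phase. Now a different functional and a different basis set at once. With B3LYP-D3(BJ)/def2-SVP as the reference, M06-2X/def2-TZVP//B3LYP-D3(BJ)/def2-SVP gives a barrier, counted from the reactant at its lowest located minimum, that is 3.2 kcal/mol higher, in electronic energy in the gas phase. The next two levels share a functional and differ in basis set. With B3LYP-D3(BJ)/def2-SVP as the reference, PBE0-D3(BJ)/def2-SVP//B3LYP-D3(BJ)/def2-SVP gives a barrier, counted from the reactant at its lowest located minimum, that is 1.7 kcal/mol lower, in electronic energy in the gas phase. And for its partner, with B3LYP-D3(BJ)/def2-SVP as the reference, PBE0-D3(BJ)/def2-TZVP//B3LYP-D3(BJ)/def2-SVP gives a barrier, counted from the reactant at its lowest located minimum, that is 1.9 kcal/mol lower, in electronic energy in the gas phase. One functional remains. With B3LYP-D3(BJ)/def2-SVP as the reference, ωB97X-D/def2-SVP//B3LYP-D3(BJ)/def2-SVP gives a barrier, counted from the reactant at its lowest located minimum, that is 1.5 kcal/mol higher, in electronic energy in the gas phase.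

Now the heights themselves, in the same order, with the reference level at the head. Written out, the barrier in electronic energy above the reactant at its lowest located minimum in the gas phase, always with the saddle point and the minima on both sides as optimised at B3LYP-D3(BJ)/def2-SVP, comes to 37.1 kcal/mol at B3LYP-D3(BJ)/def2-SVP, 39.3 kcal/mol at B3LYP/6-31G(d), 40.3 kcal/mol at M06-2X/def2-TZVP, 35.4 kcal/mol at PBE0-D3(BJ)/def2-SVP, 35.2 kcal/mol at PBE0-D3(BJ)/def2-TZVP and 38.6 kcal/mol at ωB97X-D/def2-SVP.

One question remains: the energy between the two ends of the step, taken in the same order. Start with a reaction energy of 5.9 kcal/mol at B3LYP-D3(BJ)/def2-SVP in the gas phase, in electronic energy, between the reactant and the product, each at its lowest located minimum. Then comes a reaction energy of 5.2 kcal/mol at B3LYP/6-31G(d)//B3LYP-D3(BJ)/def2-SVP in the gas phase, in electronic energy, between the reactant and the product, each at its lowest located minimum. The step also carries a reaction energy of 4.9 kcal/mol at M06-2X/def2-TZVP//B3LYP-D3(BJ)/def2-SVP in the gas phase, in electronic energy, between the reactant and the product, each at its lowest located minimum. The pair with the shared functional has a reaction energy of 5.9 kcal/mol at PBE0-D3(BJ)/def2-SVP//B3LYP-D3(BJ)/def2-SVP in the gas phase, in electronic energy, between the reactant and the product, each at its lowest located minimum, and then a reaction energy of 4.9 kcal/mol at PBE0-D3(BJ)/def2-TZVP//B3LYP-D3(BJ)/def2-SVP in the gas phase, in electronic energy, between the reactant and the product, each at its lowest located minimum. The remaining level closes the set with a reaction energy of 5.4 kcal/mol at ωB97X-D/def2-SVP//B3LYP-D3(BJ)/def2-SVP in the gas phase, in electronic energy, between the reactant and the product, each at its lowest located minimum.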